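Bonds to make and break, read off `C[C:7]#[N+:6][S-:3].N#CC/[N:9]=[CH:4]/c1ccccc1>>C[C:7]1=[N:6][S:3][N:9](CC#N)[C@@H:4]1c1ccccc1`: C7-C4 and S3-N9 have to form, and no bond breaks outright as drawn. C4-N9 drops to a single bond. C7-N6 is drawn triple on the left and double on the right. In the left-hand molecule N6 carries the plus charge and S3 the minus charge. C7 bears the methyl group, C4 the phenyl group and N9 the cyanomethyl group. On the right, C7, N6, S3, N9 and C4 make up a five-membered ring.

As drawn, from left to right, this step is a 1,3-dipolar cycloaddition of a nitrile sulfide to an imine. This way round is computed here as a rival to the other one; whether partners of these two kinds take it in an experiment is not said here.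

The saddle point and the minima on both sides were optimised at B3LYP-D3(BJ)/def2-SVP, in gas phase. Every other level here is a single point on those geometries. Open questions for these notes: how far does the barrier differ from level to level, and how far does the reaction energy?

One convention for everything that comes: barriers are counted from the separated molecules; unless something else is named they are given in electronic energy, in the gas phase, at B3LYP-D3(BJ)/def2-SVP.

Shifts come next, one functional after another. Start with the level that keeps the name and basis set of the geometry's level and carries no dispersion term: set against B3LYP-D3(BJ)/def2-SVP, B3LYP/def2-SVP//B3LYP-D3(BJ)/def2-SVP raises the barrier, counted from the separated molecules, by 12.0 kcal/mol, both in electronic energy in the gas phase. Now a pair with one functional and two basis sets, beginning with the Pople basis set: set against B3LYP-D3(BJ)/def2-SVP, M06-2X/6-31G(d)//B3LYP-D3(BJ)/def2-SVP raises the barrier, counted from the separated molecules, by 5.1 kcal/mol, both in electronic energy in the gas phase. Its partner on the second basis set: set against B3LYP-D3(BJ)/def2-SVP, M06-2X/def2-TZVP//B3LYP-D3(BJ)/def2-SVP raises the barrier, counted from the separated molecules, by 6.9 kcal/mol, both in electronic energy in the gas phase. Back on the basis set of the geometry's level, with another functional: set against B3LYP-D3(BJ)/def2-SVP, PBE0-D3(BJ)/def2-SVP//B3LYP-D3(BJ)/def2-SVP lowers the barrier, counted from the separated molecules, by 1.4 kcal/mol, both in electronic energy in the gas phase. Finally, another functional on the basis set that closed the pair: set against B3LYP-D3(BJ)/def2-SVP, ωB97X-D/def2-TZVP//B3LYP-D3(BJ)/def2-SVP raises the barrier, counted from the separated molecules, by 7.5 kcal/mol, both in electronic energy in the gas phase.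

Now the barriers themselves, in that order of levels: on the geometries optimised at B3LYP-D3(BJ)/def2-SVP, the saddle point's and those of the minima on both sides, the barrier in electronic energy above the separated molecules in the gas phase comes to 8.6 kcal/mol at B3LYP-D3(BJ)/def2-SVP, 20.6 kcal/mol at B3LYP/def2-SVP, 13.7 kcal/mol at M06-2X/6-31G(d), 15.5 kcal/mol at M06-2X/def2-TZVP, 7.2 kcal/mol at PBE0-D3(BJ)/def2-SVP and 16.1 kcal/mol at ωB97X-D/def2-TZVP.

And the step as a whole: how far apart do the two sides lie, from the separate molecules to the ring? The geometry's own level gives a reaction energy in electronic energy between the separate, relaxed molecules of the two sides at B3LYP-D3(BJ)/def2-SVP in the gas phase that comes to -22.7 kcal/mol. Next on the list stands a reaction energy in electronic energy between the separate, relaxed molecules of the two sides at B3LYP/def2-SVP//B3LYP-D3(BJ)/def2-SVP in the gas phase that comes to -11.1 kcal/mol. The pair opens with a reaction energy in electronic energy between the separate, relaxed molecules of the two sides at M06-2X/6-31G(d)//B3LYP-D3(BJ)/def2-SVP in the gas phase that comes to -26.0 kcal/mol. Its second member brings a reaction energy in electronic energy between the separate, relaxed molecules of the two sides at M06-2X/def2-TZVP//B3LYP-D3(BJ)/def2-SVP in the gas phase that comes to -25.4 kcal/mol. Then comes a reaction energy in electronic energy between the separate, relaxed molecules of the two sides at PBE0-D3(BJ)/def2-SVP//B3LYP-D3(BJ)/def2-SVP in the gas phase that comes to -30.4 kcal/mol. The list closes with a reaction energy in electronic energy between the separate, relaxed molecules of the two sides at ωB97X-D/def2-TZVP//B3LYP-D3(BJ)/def2-SVP in the gas phase that comes to -26.9 kcal/mol.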